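At the reactant end of the path, before any bond has started to change, a single molecule stands on the left: `COC(=O)[C:2]1=[C:5](Oc2ccccc2)[O:6][C:3](=[O:8])[C:4]1=[O:7]`. The whole reaction as drawn is `COC(=O)[C:2]1=[C:5](Oc2ccccc2)[O:6][C:3](=[O:8])[C:4]1=[O:7]>>COC(=O)[C:2]([C:5](Oc1ccccc1)=[O:6])=[C:4]=[O:7].[C-:3]#[O+:8]`. The step drawn here, read from left to right, is a loss of carbon monoxide from a furan-2,3-dione to an alpha-oxoketene.

The ring of the reactant has five members: C2, C5, O6, C3 and C4, in that order around it, with C4 joined back to C2. O6 is the one ring atom that is not carbon. C2 and C5 are joined by the ring's carbon-carbon double bond. C3 and C4 are both carbonyl carbons, and they are bonded to each other. C3 carries the oxygen O8 outside the ring and is also bonded to the ring oxygen O6. C4 carries the oxygen O7 outside the ring and is also bonded to C2.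

The groups at the reacting atoms are few. C2 bears a methyl ester group, attached through that group's carbonyl carbon. C5 bears a phenoxy group, so C5 is bonded to two oxygens, O6 and the phenoxy oxygen, as well as to C2. C3 and C4 carry nothing beyond their carbonyl oxygens, and no ring atom carries hydrogen.

Two bonds break in this step: O6-C3 and C3-C4. Those two are the only links between C3 and the ring, so the ring opens and C3 leaves with O8 as carbon monoxide, `[C-:3]#[O+:8]`, in which C3-O8 rises to a triple bond. The other product is the open chain `COC(=O)[C:2](=[C:4]=[O:7])[C:5](=[O:6])Oc1ccccc1`. No bond is drawn between atoms that were unbonded in the reactant; the remaining changes fall on bonds already present. O6-C5 rises to a double bond, so C5, still bearing the phenoxy group, is the carbonyl carbon of an ester group in the product. C2-C5 drops to a single bond. C4-C2 rises to a double bond, and C4-O7 is drawn double on both sides, so C4 is then doubly bonded to both C2 and O7. C2 keeps the methyl ester group and stays bonded to C5. The phenyl ring and the methyl group are drawn the same on both sides.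

How far a bond has come means the share that it has made of its change in Wiberg bond order between the path's two ends; energies are electronic, at B3LYP-D3(BJ)/def2-SVP, in the gas phase, counted from the minimum at the reactant end of the path. The step has a barrier of 19.6 kcal/mol and a reaction energy of +6.0 kcal/mol. At the saddle point O6-C3 measures 2.08 Å (bond order 0.23) and C3-C4 measures 2.02 Å (bond order 0.40). There the two breaking bonds have come 65% of their way on the mean; in its class, 158 steps computed alike, the median is 69% and eight of ten lie between 65% and 74%: this step lies at the lower edge of that span, within a point of its end. Halved at the median of their reaction energies, +18.8 kcal/mol, these steps show a median of 67% at the saddle points of the less uphill half and of 72% in the other half: in this class the bonds have come less far at the saddle points of the less uphill steps; this step is of the less uphill half. Taken class by class, 87 classes computed alike: the classes' saddle points lie at a median of 27% in the third with the most downhill median reaction energies (-107.9 kcal/mol to -31.5 kcal/mol), 39% in the middle third, 51% in the third at the uphill end (-9.5 kcal/mol to +39.7 kcal/mol); this step's class, at +18.8 kcal/mol, belongs to the last third; for related steps textbooks know this direction, the more downhill the earlier the saddle point, as the Hammond postulate. Of every 100 steps of this step's class 78 have the bond in O6-C3's place further along at the saddle point, 0 the one in C3-C4's place, and in 22 the two are level or no call can be made; in this step O6-C3 is the further along. In this step's class the bonds have come within 5 points of the class's median in eight of ten or more of the steps: so much to allow for on a next step of the class; less far the less uphill that next step is.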